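The bonds that have to be made and broken carry their atom labels in the reaction `[H]/N=[C:6](\N)[N:9](C)N.[CH4:4]>>[H]/N=[C:6](\N)[CH3:4].C[NH:9]N`. In this step a carbon-carbon bond forms, a hydrogen-nitrogen bond forms, a carbon-hydrogen bond breaks and a carbon-nitrogen bond breaks; the steps of its class, steps that start from two molecules, taken from a public data set and computed anew, all share this pattern of bonds between the same elements. The class takes in which changing bonds share an atom and leaves out all else in a structure; in size the members go up to 10 non-hydrogen atoms. The larger reactant, `[H]/N=[C:6](\N)[N:9](C)N`, has a guanidine skeleton: its central carbon C6 carries three nitrogens, an imino group by a double bond, an amino group by a single bond, and N9 by a single bond. N9 has three neighbours and no hydrogen; beyond C6 it bears a methyl group and an amino group. The other reactant, `[CH4:4]`, is methane, whose carbon C4 holds H4 and three further hydrogens. Both molecules are neutral as drawn. H4-C4 breaks and N9-C6 breaks, while C4-C6 forms and N9-H4 forms. Each of the four reacting atoms has a part in two of these changes, and at the saddle point C4, C6, N9 and H4 form a ring of four atoms. The new C4-C6 bond gives the amidine `[H]/N=[C:6](/[CH3:4])N`, in which C6 bears a methyl group where N9 stood. The new N9-H4 bond gives methylhydrazine, `C[NH:9]N`, in which N9 bears the former H4 beside its methyl and amino groups. The two barriers are taken from the separated molecules; one level serves throughout, B3LYP-D3(BJ)/def2-SVP in the gas phase, for geometries and harmonic frequencies too; in this class two molecules meet at the saddle point. Vibrations keep half a quantum each even at absolute zero: the zero-point energy; its change on the way to the saddle point goes into the barrier. This step's barrier goes from 79.1 kcal/mol in electronic energy to 79.2 kcal/mol with zero-point energy: by +0.1 kcal/mol. Over 130 counted steps of the class: a median correction of -1.6 kcal/mol, -2.6 kcal/mol to -0.4 kcal/mol for four in five; this step's correction lies over that range. An estimate for a further step of the class: its electronic barrier with 1.6 kcal/mol taken off, give or take 1.2 kcal/mol; at least four counted steps in five bear that out. What the median correction gives here, 77.5 kcal/mol, misses the computed 79.2 kcal/mol by 1.7 kcal/mol: outside the margin.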